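Take the two ketones as drawn, `COc1ccccc1[C:8](=[O:5])C(F)F` and `N#Cc1cccc([C:8](=[O:5])C(F)F)c1`. On the carbonyl carbon C8 of each you find a difluoromethyl group and an aryl ring: a 2-methoxyphenyl ring in one, a 3-cyanophenyl ring in the other. Both meet the same alcohol, `CCO`. What has to happen? Here is the step for the first member: `C[CH2:4][OH:6].COc1ccccc1[C:8](C(F)F)=[O:5]>>C[CH:4]=[O:6].COc1ccccc1[C@H:8](C(F)F)[OH:5]`. Read it bond by bond: H4-C4 breaks and H4-C8 forms, O6-H6 breaks and H6-O5 forms. C4-O6 rises to a double bond, and C8-O5 drops to a single bond. Where is the change that was made? The aryl group sits directly on C8, the atom that receives H4.

What should you expect from the structures alone? The forecaster reasoned that the barrier would hang on how willing C8 was to accept the hydride. It reasoned that the cyano group would sharpen the electrophilic character of C8 and would ease the negative charge building on O5. It argued that the methoxy group would donate into the ring and would leave C8 less electrophilic. It expected the 3-cyanophenyl member to have the lower barrier, and it guessed a definite gap between the two.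

Energies are given in electronic energy at ωB97M-V/def2-TZVP//B3LYP-D3(BJ)/def2-SVP in the gas phase and a barrier is counted from the separated molecules, unless something else is named. The blind forecast that the 3-cyanophenyl member would have the lower barrier does not hold: the barrier in electronic energy above the separated molecules at ωB97M-V/def2-TZVP//B3LYP-D3(BJ)/def2-SVP in the gas phase for the 2-methoxyphenyl member, 24.6 kcal/mol, is lower than that for the 3-cyanophenyl member, 26.4 kcal/mol. Between the two members, the barrier in electronic energy above the separated molecules at ωB97M-V/def2-TZVP//B3LYP-D3(BJ)/def2-SVP in the gas phase of the 3-cyanophenyl member lies 1.8 kcal/mol above that of the 2-methoxyphenyl member. As for the size of that gap, the blind forecast of 2.5 kcal/mol for the gap by which the 3-cyanophenyl member would lie below the other, both barriers taken in electronic energy above the separated molecules at ωB97M-V/def2-TZVP//B3LYP-D3(BJ)/def2-SVP in the gas phase, came out 4.3 kcal/mol too large.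

Now look inside each transition state. By bond order is meant the Wiberg bond order in the IAO basis, by charge the IAO charge, at B3LYP-D3(BJ)/def2-SVP. The aryl group stands on C8. The bond to ask about is H4-C8, then H6-O5, then the two bonds on the alcohol side, H4-C4 and O6-H6. Add the charges on the atoms they join. The two members are about the same in the H4-C8 distance, the H6-O5 distance, the H4-C4 distance, the O6-H6 distance, the charge on H4, the charge on C4, the charge on O6, the charge on H6, the charge on C8 and the charge on O5, all at the transition state.

How evenly do the bonds change within each member? At the transition state of the 2-methoxyphenyl member, H4-C8, H6-O5, H4-C4 and O6-H6 are about equally far along. Turn to the cyano ring: at the transition state of the 3-cyanophenyl member, H4-C8 and O6-H6 are about equally far along. Likewise, at the transition state of the 3-cyanophenyl member, H6-O5 and O6-H6 are about equally far along. On the two bonds of H4, at the transition state of the 3-cyanophenyl member, H4-C4 and H4-C8 are about equally far along. And where on the path do these saddle points stand? The transition state is central in both members.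

Where does the step end? The reaction energy in electronic energy between the separate, relaxed molecules of the two sides at ωB97M-V/def2-TZVP//B3LYP-D3(BJ)/def2-SVP in the gas phase for the 2-methoxyphenyl member, -4.8 kcal/mol, and that for the 3-cyanophenyl member, -3.9 kcal/mol, are about the same. One further comparison remains: the barrier in electronic energy above the separated molecules at B3LYP-D3(BJ)/def2-SVP in the gas phase for the 2-methoxyphenyl member, 15.9 kcal/mol, is lower than that for the 3-cyanophenyl member, 17.3 kcal/mol.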